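What do the four paths share? The same two molecules. The dipole is `C/[CH:9]=[N+:2](/C)[O-:6]`: C9 carries a methyl group and a hydrogen and is double-bonded to N2, N2 carries a methyl group and a formal plus charge, and O6 carries the formal minus charge. The alkene is `COC(=O)C[C:7](C)=[CH2:1]`: C7 carries a methyl group and a side chain that ends in the ester group, and C1 is the bare methylene end. Every path joins C9 and O6 to the two alkene carbons. The product is a ring of five atoms each time. C9-N2 drops to a single bond. C1-C7 drops to a single bond.

Now the fork. C7 can bond to C9 or to O6. One option: `C/[CH:9]=[N+:2](/C)[O-:6].COC(=O)C[C:7](C)=[CH2:1]>>COC(=O)C[C@:7]1(C)[C@@H:9](C)[N:2](C)[O:6][CH2:1]1`. Here C9-C7 forms and O6-C1 forms. The other option: `C/[CH:9]=[N+:2](/C)[O-:6].COC(=O)C[C:7](C)=[CH2:1]>>COC(=O)C[C@@:7]1(C)[O:6][N:2](C)[C@H:9](C)[CH2:1]1`. Here C9-C1 forms and O6-C7 forms. Each option comes in two shapes, exo and endo, with the methyl group on C7 as the reference. That gives me four names: the exo substituted carbon at carbon path, the endo substituted carbon at carbon path, the exo substituted carbon at oxygen path and the endo substituted carbon at oxygen path. Two questions stay open. Does C7 go to carbon or to oxygen? And what does exo against endo change?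

I go to the transition states, one at a time. By bond order is meant the Wiberg bond order in the IAO basis, by charge the IAO charge, at B3LYP-D3(BJ)/def2-SVP. I start on the carbon side. The optimised structure shows 2.21 Å for C9-C7 and 2.02 Å for O6-C1 at the transition state of the exo substituted carbon at carbon path. Which new bond has come further? O6-C1 and C9-C7 are about equally far along at the transition state of the exo substituted carbon at carbon path. The transition state of the exo substituted carbon at carbon path is central. The endo partner has 2.21 Å for C9-C7 and 2.06 Å for O6-C1 at the transition state of the endo substituted carbon at carbon path. Same question for this one. O6-C1 and C9-C7 are about equally far along at the transition state of the endo substituted carbon at carbon path. The transition state of the endo substituted carbon at carbon path is central.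

Now the oxygen side. Here I find 2.13 Å for C9-C1 and 2.19 Å for O6-C7 at the transition state of the exo substituted carbon at oxygen path. The transition state of the exo substituted carbon at oxygen path is early. The endo partner has 2.12 Å for C9-C1 and 2.20 Å for O6-C7 at the transition state of the endo substituted carbon at oxygen path. The transition state of the endo substituted carbon at oxygen path is early.

Now the energies. Unless something else is named, an energy here is an electronic energy at ωB97M-V/def2-TZVP on geometries from B3LYP-D3(BJ)/def2-SVP in the gas phase and a barrier is counted from the separated molecules. Where do the four paths stand? In rising order of the barrier in electronic energy above the separated molecules at ωB97M-V/def2-TZVP//B3LYP-D3(BJ)/def2-SVP in the gas phase: the exo substituted carbon at oxygen path, 12.6 kcal/mol; the endo substituted carbon at oxygen path, 13.7 kcal/mol; the exo substituted carbon at carbon path, 19.1 kcal/mol; the endo substituted carbon at carbon path, 20.7 kcal/mol. How wide is the spread? The series spans a range of 8.1 kcal/mol between the lowest and the highest value of the barrier in electronic energy above the separated molecules at ωB97M-V/def2-TZVP//B3LYP-D3(BJ)/def2-SVP in the gas phase in the series. I take exo against endo on the oxygen side next. The barrier in electronic energy above the separated molecules at ωB97M-V/def2-TZVP//B3LYP-D3(BJ)/def2-SVP in the gas phase of the exo substituted carbon at oxygen path lies 1.1 kcal/mol below that of the endo substituted carbon at oxygen path. The exo substituted carbon at oxygen path is favoured over the endo substituted carbon at oxygen path, of the paths computed. Then carbon against oxygen, exo in both. The barrier in electronic energy above the separated molecules at ωB97M-V/def2-TZVP//B3LYP-D3(BJ)/def2-SVP in the gas phase of the exo substituted carbon at oxygen path lies 6.5 kcal/mol below that of the exo substituted carbon at carbon path.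

I turn to the two sides of each reaction. In rising order of the reaction energy in electronic energy between the separate, relaxed molecules of the two sides at ωB97M-V/def2-TZVP//B3LYP-D3(BJ)/def2-SVP in the gas phase: the endo substituted carbon at oxygen path, -37.8 kcal/mol; the exo substituted carbon at oxygen path, -35.4 kcal/mol; the endo substituted carbon at carbon path, -30.2 kcal/mol, and the exo substituted carbon at carbon path, -29.7 kcal/mol, about the same. Does the reaction energy go along with the barrier here?

Among the four paths, in four of the five pairs that differ in both, the lower barrier in electronic energy above the separated molecules at ωB97M-V/def2-TZVP//B3LYP-D3(BJ)/def2-SVP in the gas phase goes with the lower reaction energy between the separate, relaxed molecules of the two sides, in the other one with the higher; in one further pair the barrier differs though the reaction energy does not.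

Now O6 at the transition states. In rising order of the charge on O6 at the transition state: the endo substituted carbon at oxygen path, -0.47 e, and the exo substituted carbon at oxygen path, -0.47 e, about the same; the endo substituted carbon at carbon path, -0.42 e, and the exo substituted carbon at carbon path, -0.42 e, about the same. The alkene carbons carry charge too. On the oxygen side I have a charge of -0.33 e on C1 at the transition state of the exo substituted carbon at oxygen path and a charge of 0.09 e on C7. On the carbon side I have a charge of -0.21 e on C1 at the transition state of the exo substituted carbon at carbon path and a charge of -0.04 e on C7. Does the charge on O6 go along with the barrier?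

Among the four paths, in every pair that differs in both, the lower barrier in electronic energy above the separated molecules at ωB97M-V/def2-TZVP//B3LYP-D3(BJ)/def2-SVP in the gas phase goes with the more negative charge on O6 at the transition state; in two further pairs the barrier differs though that charge does not.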